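Groups first, as drawn: `CC[C:4]#[CH:6].Cl[B:1](Cl)[Cl:9]>>CC/[C:4](=[CH:6]/[B:1](Cl)Cl)[Cl:9]`. On the left, the terminal alkyne `[CH:6]#[C:4]CC` has an ethyl group on C4 and one hydrogen on C6, with a triple bond joining C4 and C6. Its partner, boron trichloride `Cl[B:1](Cl)[Cl:9]`, has three chlorines on B1, one of them labelled Cl9. As drawn, from left to right, this step is a haloboration of an alkyne, boron and the halogen adding to one side over four centres. The product `CC/[C:4]([Cl:9])=[CH:6]/[B:1](Cl)Cl` is a single molecule, an alkene with boron on one alkene carbon and chlorine on the other. New on this side are C6-B1 and C4-Cl9; B1-Cl9 is gone, and Cl9 passes from B1 to C4. C6-C4 is drawn as a double bond here. At C4 the product has the ethyl group and Cl9; at C6, a hydrogen and B1, which bears two chlorines.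

The comparison is of electronic energies in the gas phase; reaction energies are differences between the separate, relaxed molecules of the two sides; both levels are run on one set of geometries, from B3LYP-D3(BJ)/def2-SVP. For this step the calculation gives a reaction energy of -18.7 kcal/mol at M06-2X/def2-TZVP and of -19.8 kcal/mol at ωB97M-V/def2-TZVP; the shift is -1.1 kcal/mol. In this class, with 87 steps counted, the shift has a median of -1.3 kcal/mol, eight of ten from -1.8 kcal/mol to -0.6 kcal/mol; this step, one of those counted, lies inside that span. On a further step of the class, its reaction energy at M06-2X/def2-TZVP less 1.3 kcal/mol stands for the one at ωB97M-V/def2-TZVP, give or take 0.7 kcal/mol, that span's farthest reach from its median; the margin is on the shift between the two levels alone, not on how accurate either level is; a margin of more than half the median (0.7 kcal/mol on 1.3 kcal/mol) leaves the sign of the shift settled in eight cases of ten and its size open between -1.8 kcal/mol and -0.6 kcal/mol: what carries over is which way, not how far. Worked on this step, -18.7 kcal/mol less 1.3 kcal/mol makes -20.0 kcal/mol; the value computed at ωB97M-V/def2-TZVP is -19.8 kcal/mol, 0.2 kcal/mol away, inside the margin; without the median shift the two values lie 1.1 kcal/mol apart.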